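Which bonds change in the step `CNC(=O)[C@H:3]([CH2:2][CH:5]=[CH2:7])[CH:1]=[CH2:6]>>CNC(=O)/[CH:3]=[CH:1]\[CH2:6][CH2:7][CH:5]=[CH2:2]`, and how high is its barrier?

C7-C6 has to be made and C2-C3 has to be broken. As drawn, from left to right, this step is a Cope rearrangement.

The reactant is a secondary amide with a methyl group on nitrogen. Its carbonyl carbon is bonded to C3, the one stereocentre of the molecule. C3 also bears a hydrogen, a vinyl group made of C1 and C6, and an allyl chain that starts at the methylene carbon C2. In that chain C2 is bonded to C5, and C5 carries the double bond to the terminal methylene carbon C7. The vinyl group ends in the terminal methylene carbon C6. The atoms C6, C1, C3, C2, C5 and C7 therefore make an open chain with a double bond at each end and the pair C3 and C2 between them.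

C7-C6 forms between the two terminal methylene carbons, and C2-C3 breaks between the carbon that bears the amide and the methylene carbon of the allyl chain. C1-C6 drops to a single bond and C7-C5 drops to a single bond, while C3-C1 rises to a double bond and C5-C2 rises to a double bond.

The product is again an open chain. Its new double bond C3-C1 stands next to the amide carbonyl and is cis as drawn, with the carbonyl carbon and C6 on the same side. C6 and C7 are now linked methylene carbons, and C2 is now a terminal methylene carbon double-bonded to C5. The product has no stereocentre.

At the saddle point the six reacting atoms form a ring, a chair, with the amide carbonyl s-cis to the forming double bond C3-C1.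

Counted from the reactant at its lowest located minimum: electronic energies, gas phase, geometries from B3LYP-D3(BJ)/def2-SVP throughout. -2.9 kcal/mol: by so much this step's barrier moves from B3LYP/def2-SVP, 33.1 kcal/mol, to B3LYP-D3(BJ)/def2-SVP, 30.2 kcal/mol. The 506 steps of its class computed alike show -2.6 kcal/mol in the median for that change, eight of ten between -5.0 kcal/mol and -1.6 kcal/mol: this step lies inside that span. Add the class's median to a barrier at B3LYP/def2-SVP: in eight of ten or more of these steps the sum lay within 2.4 kcal/mol of the barrier at B3LYP-D3(BJ)/def2-SVP; on a next step of the class allow for as much. For this step the sum is 30.5 kcal/mol and the barrier at B3LYP-D3(BJ)/def2-SVP 30.2 kcal/mol: 0.3 kcal/mol apart, within the allowance.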